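Which bonds have to be made and broken in `Fc1ccc([C@H:5]([CH:8]=[CH2:7])[O:3][C:6](C(F)(F)F)=[NH:2])cc1>>Fc1ccc(/[CH:5]=[CH:8]/[CH2:7][NH:2][C:6](C(F)(F)F)=[O:3])cc1`? N2-C7 has to form, and O3-C5 has to break. As drawn, from left to right, this step is a [3,3]-sigmatropic rearrangement of an allylic imidate to an amide (the Overman type).

What do you have on the left? An imidate. O3 links C5 to C6, and C6 carries a double bond to N2, which bears one hydrogen. C6 also carries a trifluoromethyl group. And what sits at C5? You find a hydrogen, a phenyl ring with fluorine para to C5, and a vinyl group made of C8 and C7, with C7 as its methylene end. C5 is drawn as a stereocentre with a defined configuration.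

What do you have on the right? A trifluoroacetamide. N2 now links C6 to C7, and O3 is the carbonyl oxygen on C6. What does that ask of the remaining bonds? On the heteroatom side, C6-O3 rises to a double bond and N2-C6 drops to a single bond. On the carbon side, C5-C8 rises to a double bond and C8-C7 drops to a single bond. C5 is now an alkene carbon bearing one hydrogen and the fluorinated ring, the new alkene is drawn trans, and C7 is a methylene group bonded to N2.

Which atoms take part? Six of them: N2, C6, O3, C5, C8 and C7. At the saddle point they form a ring of six atoms, in a chair.

The zero of every barrier is the reactant at its lowest located minimum; the level is B3LYP-D3(BJ)/def2-SVP throughout, and the kind of energy is electronic; the structures are the gas-phase ones throughout, and a solvent model is laid on them in single-point calculations. For this step a barrier of 26.7 kcal/mol in the gas phase stands beside one of 24.7 kcal/mol in a conductor-like polarizable continuum model of toluene, and the shift is -2.0 kcal/mol. Taking the 395 counted steps of the class together, eight of ten shifts lie from -1.7 kcal/mol to -0.2 kcal/mol, around a median of -1.0 kcal/mol; this step, itself counted, lies below that span. Should a further step of the class come up, to get the barrier in the conductor-like model of toluene, take 1.0 kcal/mol off the one in the gas phase; the margin on that is 0.8 kcal/mol, the span's greatest distance from the median; the margin tells how well the one medium's barrier can stand in for the other's, nothing on the continuum model's accuracy; at 0.8 kcal/mol the margin is over half of the median's 1.0 kcal/mol: the rule says which way the barrier shifts rather than how far. With this step's own numbers the rule reads 26.7 kcal/mol less 1.0 kcal/mol, or 25.7 kcal/mol; computed in the conductor-like model of toluene, the barrier is 24.7 kcal/mol, and that leaves 1.0 kcal/mol, outside the margin; with nothing taken off the gap would be 2.0 kcal/mol.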